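The bonds to make come straight off the drawing, `c1ccc([C:9]#[N+:4][S-:6])cc1.c1coc([C:7]#[CH:3])n1>>c1ccc(-[c:9]2[n:4][s:6][cH:3][c:7]2-c2ncco2)cc1`: C9-C7 and S6-C3 form. Nothing has to break outright, but C9-N4 and C7-C3 are both drawn as triple bonds on the left and as ring bonds on the right. On the left, C9 carries the phenyl ring, N4 bears the formal plus charge and S6 the formal minus charge, while C7 carries the oxazole ring and C3 is the alkyne end with its hydrogen. Joining C9 to C7 and S6 to C3 closes a five-membered ring of C9, N4, S6, C3 and C7, so the phenyl ring and the oxazole ring end up on neighbouring ring carbons. The step drawn here, read from left to right, is a 1,3-dipolar cycloaddition of a nitrile sulfide to an alkyne.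

When I read a barrier in a paper, I want to know which level it came from. Here the saddle point and the minima on both sides were optimised at B3LYP-D3(BJ)/def2-SVP, and every other level is a single point on those geometries. So how high is the barrier at the level that found the saddle point? What do the three other levels give for the same structures? And how far apart are the numbers? The setting, unless another is named: electronic energy, B3LYP-D3(BJ)/def2-SVP, the gas phase, with a barrier measured from the separated molecules.

Taking the saddle point as it was optimised, the calculation arrives at a barrier that comes to 4.5 kcal/mol above the separated molecules, in electronic energy at B3LYP-D3(BJ)/def2-SVP in the gas phase. Next comes a barrier that comes to 15.7 kcal/mol above the separated molecules, in electronic energy at B3LYP/6-31G(d)//B3LYP-D3(BJ)/def2-SVP in the gas phase. The third level gives a barrier that comes to 8.0 kcal/mol above the separated molecules, in electronic energy at M06-2X/6-311+G(d,p)//B3LYP-D3(BJ)/def2-SVP in the gas phase. The last entry for this saddle point is a barrier that comes to 5.5 kcal/mol above the separated molecules, in electronic energy at PBE0-D3(BJ)/def2-TZVP//B3LYP-D3(BJ)/def2-SVP in the gas phase.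

The two ends of the path deserve the same questions, since a chemist also wants to know how far down the finished ring lies from the starting pair. Starting again with the level of the geometry, the step has a reaction energy of -80.6 kcal/mol between the separate, relaxed molecules of the two sides, in electronic energy at B3LYP-D3(BJ)/def2-SVP in the gas phase. A single point on the same minima yields a reaction energy of -72.1 kcal/mol between the separate, relaxed molecules of the two sides, in electronic energy at B3LYP/6-31G(d)//B3LYP-D3(BJ)/def2-SVP in the gas phase. The next level gives a reaction energy of -80.6 kcal/mol between the separate, relaxed molecules of the two sides, in electronic energy at M06-2X/6-311+G(d,p)//B3LYP-D3(BJ)/def2-SVP in the gas phase. The final entry is a reaction energy of -90.5 kcal/mol between the separate, relaxed molecules of the two sides, in electronic energy at PBE0-D3(BJ)/def2-TZVP//B3LYP-D3(BJ)/def2-SVP in the gas phase.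

Back to the barrier, and to the gap between each single point and the level of the geometry. How large is that gap, and in which direction? Taking the levels in the same order, from B3LYP-D3(BJ)/def2-SVP to B3LYP/6-31G(d)//B3LYP-D3(BJ)/def2-SVP the barrier, counted from the separated molecules, rises by 11.2 kcal/mol; both barriers are in electronic energy in the gas phase. For the next one, from B3LYP-D3(BJ)/def2-SVP to M06-2X/6-311+G(d,p)//B3LYP-D3(BJ)/def2-SVP the barrier, counted from the separated molecules, rises by 3.5 kcal/mol; both barriers are in electronic energy in the gas phase.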